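I start with what the forecaster could see. It had the drawn structures, the list of bonds that change, the method and the medium. It had no energy, no length and no bond order from the calculation.

The reactant is `C=C(C)C(=O)[C@@H](C)C(=O)O`. With labels the step is `C=[C:7](C)[C:9](=O)[C@@H:8](C)[C:5](=O)O>>C[CH:8]=[C:9]=O.C=[C:7](C)[C:5](=O)O`. I read the connections. C9 is the ketone carbon. It is joined to C7 on one side and to C8 on the other. C8 carries a methyl group and the carboxyl carbon C5. Now the changes. C5-C7 forms. C8-C5 breaks. C9-C7 breaks. The fragments are `C[CH:8]=[C:9]=O` and `C=[C:7](C)[C:5](=O)O`. The reacting atoms C5, C7, C9 and C8 close a ring of four atoms at the transition state. No hydrogen moves.

Now the forecaster's line of thought. The forecaster pictured the carboxyl carbon migrating across the ketone carbon in a four-centre shift. It reasoned that the migrating carbon would have to bind two partners at once through one poorly overlapping orbital. It expected the ketone carbon to give up its bonding to the alkenyl carbon while the cumulated system was still unfinished. The barrier should therefore be costly, in the forecaster's view. The forecaster thought that the substituents would soften this only a little. The forecaster judged that the products should lie above the reactant, since a ketone and a sigma bond would be traded for a cumulene. From that it expected a late transition state. It also expected the breaking contact at the ketone carbon to be stretched past the new contact at the carboxyl carbon, with both beyond normal bonds.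

I turn to the optimised saddle point. I take geometry before energy. The new bond comes out as C5-C7 measuring 1.75 Å at the transition state. The forecast of 2.10 Å for C5-C7 is 0.35 Å longer than the calculated value. Next I look at the bond leaving the ketone carbon, and the structure has C9-C7 measuring 2.09 Å. On this distance, the forecast of 2.18 Å for C9-C7 is 0.09 Å longer than the calculated value and counts as a hit. The remaining breaking bond is C8-C5 measuring 1.64 Å, against C8-C5 measuring 1.52 Å at the reactant end of the path.

How high is the climb? One convention is needed: unless something else is named, an energy here is an electronic energy at ωB97M-V/def2-TZVP on geometries from B3LYP-D3(BJ)/def2-SVP in the gas phase, and a barrier is counted from the minimum at the reactant end of the path. Across the methods, the barrier in electronic energy above the minimum at the reactant end of the path in the gas phase, always with the saddle point and the minima on both sides as optimised at B3LYP-D3(BJ)/def2-SVP, comes to 88.4 kcal/mol at B3LYP-D3(BJ)/def2-SVP, 88.8 kcal/mol at M06-2X/def2-TZVP and 88.6 kcal/mol at ωB97M-V/def2-TZVP. I commit to the last of these values and set the verdict beside it: the blind forecast of 58.0 kcal/mol for the barrier in electronic energy above the minimum at the reactant end of the path at ωB97M-V/def2-TZVP//B3LYP-D3(BJ)/def2-SVP in the gas phase lies 30.6 kcal/mol under the calculated value. The other end of the path gives a reaction energy of 23.3 kcal/mol in electronic energy between the minima at the two ends of the path at ωB97M-V/def2-TZVP//B3LYP-D3(BJ)/def2-SVP in the gas phase.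

How far have the bonds come at the top? A word on definitions: charges are IAO charges and bond orders are Wiberg bond orders in the IAO basis, at B3LYP-D3(BJ)/def2-SVP. I go bond by bond. C5-C7 stands at 67% of its change in bond order at the transition state. C9-C7 stands at 71% of its change in bond order. C8-C5 stands at 20% of its change in bond order. As for the sequence, along the path C9-C7 and C5-C7 change together, and along the path C9-C7 changes before C8-C5. I want one figure for the whole ring, and on average the three forming and breaking bonds stand at 53% of their change in bond order at the transition state. That brings me to the position of the saddle point on the path: the blind forecast that the transition state would be late does not hold: this is a central transition state.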